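B: How high is the barrier that separates these two molecules from their product?

A: Here is the reaction as drawn: `C1C[C@@H](N(C)C[CH:8]=[CH2:1])[C@H](CC1)N(C(c1ccc(O)cc1)=O)C.C1CCCC([C:2]#[N+:3][O-:4])C1>>C1C(CCCC1)[C:2]1[CH2:1][C@@H:8](CN([C@H]2[C@@H](N(C)C(=O)c3ccc(O)cc3)CCCC2)C)[O:4][N:3]=1`

B: What kind of step is it?

A: As drawn, the step is a cycloaddition of a nitrile oxide to a terminal alkene.

B: Which bonds change?

A: Two bonds form: C1-C2, between the terminal alkene carbon and the nitrile oxide carbon, and C8-O4, between the inner alkene carbon and the oxygen. C1-C8 falls to a single bond. C2-N3 is drawn triple in the nitrile oxide and double in the product. In the product, C1, C2, N3, O4 and C8 make up one ring.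

B: What sits on those atoms?

A: C1 carries only hydrogens. C2 carries the cyclohexyl group. C8 carries a methylene group bound to an amine nitrogen, and that nitrogen bears a methyl group and a cyclohexane ring. The ring also holds an amide nitrogen with a methyl group and a para-hydroxybenzoyl group.

B: Do the two new bonds have equal lengths at the transition state, and how do those lengths compare with the product's?

A: The saddle point shows C1-C2 at 2.16 Å and C8-O4 at 2.29 Å in the transition structure. The product has C1-C2 at 1.51 Å at the path's end and C8-O4 measuring 1.44 Å at the path's product end.

B: How far have the bonds changed?

A: A word on terms: the charges and the Wiberg bond orders were computed with GFN2-xTB. The transition state has a C1-C2 bond order of 0.27 at the transition state and a C8-O4 bond order of 0.19.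

B: And the bonds whose order goes down?

A: The calculation gives a C1-C8 bond order of 1.68, a C2-N3 bond order of 2.10 and an N3-O4 bond order of 1.35.

B: Which partner gives electrons?

A: In the calculation, the substrate has given up electron density at the transition state, and the cyclohexyl nitrile oxide has taken up electron density at the transition state.

B: Now the energy. How high does the barrier lie?

A: The neural network potential OrbMol v2 gave both geometries and energies. The potential stands in for ωB97M-V/def2-TZVPD. Geometries and energies both include a correction from a small network trained on like steps at the potential's target DFT level. Here, gas-phase electronic energy is meant, measured from the isolated molecules. This step carries an 11.4 kcal/mol barrier. One initial conformer lies behind the barrier.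

B: And what of the product side?

A: That side comes with a -49.7 kcal/mol reaction energy, between the separated, relaxed molecules of both sides.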